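Two carbon-carbon bonds have to be made and none has to be broken when `[CH:2]#[N+:1][CH2-:8]` meets `C1CO[CH:7]=[CH:6]C1`: C2 and C8, the two carbons flanking N1, each bond to one of the ring carbons C6 and C7, N1-C2 drops to a double bond, and C6-C7 drops to a single bond. The drawings give each of these atoms its own surroundings. C2 bears one hydrogen and is triply bonded to N1, which carries the positive formal charge. C8 is a methylene end with the negative formal charge. In the ring, C7 is joined to the oxygen and C6 to a methylene group.

Two pairings of these four carbons are possible. Path 1 is drawn as `[CH:2]#[N+:1][CH2-:8].C1CO[CH:7]=[CH:6]C1>>C1CO[C@H:7]2[CH2:8][N:1]=[CH:2][C@H:6]2C1`: C2-C6 forms and C8-C7 forms, and the product is `C1=NC[C@@H]2OCCC[C@H]12`. Path 2 is drawn as `[CH:2]#[N+:1][CH2-:8].C1CO[CH:7]=[CH:6]C1>>C1CO[C@@H:7]2[CH:2]=[N:1][CH2:8][C@@H:6]2C1`: C2-C7 forms and C8-C6 forms, and the product is `[CH:2]1=[N:1][CH2:8][C@@H:6]2CCCO[C@H:7]12`. The two ring carbons thus swap partners, and the oxygen-bearing C7 meets C8 on path 1 and C2 on path 2. Both products are isomers of one another, each with a six-membered ring fused to a five-membered ring that holds a carbon-nitrogen double bond.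

The fork raises several questions. How far has each new bond come at each transition state, and does one bond of a pair run ahead of its partner? How high is each barrier, counted from the same separated molecules? Where do the two transition states differ in the charge on their atoms? And how do the two products compare in energy?

The bonds come up for inspection before any energy, and the charges are IAO charges and the bond orders are of Wiberg's kind, in the IAO basis, at B3LYP-D3(BJ)/def2-SVP. Take the pair of new bonds on path 1. At the transition state of path 1, C8-C7 and C2-C6 are about equally far along. The other pairing can be read in the same way, and C8-C6 and C2-C7 are about equally far along at the transition state of path 2. On the place of the saddle point along the path, the transition state is early in both paths. The two paths are about the same in the mean share of their change in bond order that the two forming bonds have made and the synchronicity, all at the transition state.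

The barriers are next in line. Here the level is ωB97M-V/def2-TZVP//B3LYP-D3(BJ)/def2-SVP in the gas phase, energies are told in electronic energy and a barrier is measured from the separated molecules, save where something else is named. Side by side in the calculation, the barrier in electronic energy above the separated molecules at ωB97M-V/def2-TZVP//B3LYP-D3(BJ)/def2-SVP in the gas phase on path 1, 14.5 kcal/mol, and that on path 2, 13.5 kcal/mol, are about the same. The barrier in electronic energy above the separated molecules at ωB97M-V/def2-TZVP//B3LYP-D3(BJ)/def2-SVP in the gas phase of path 2 and that of path 1 lie 0.9 kcal/mol apart, which counts as about the same, and path 2 and path 1 lie too close to name a winner.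

What, then, can be said of the atoms at the two saddle points? The drawing places the negative formal charge on C8, and that atom is the natural place to begin. In the optimised structures, the charge on C8 at the transition state of path 1, -0.24 e, is more negative than that at the transition state of path 2, -0.21 e. At the other end of the chain, the calculation has C2 with a charge of -0.12 e at the transition state of path 1, and beside it stands C2 with a charge of -0.14 e at the transition state of path 2. The ring carbons can be read the same way, with C7 named before C6 on each path. Path 1 shows C7 with a charge of 0.02 e at the transition state of path 1 and C6 with a charge of -0.21 e. Path 2 shows C7 with a charge of 0.05 e at the transition state of path 2 and C6 with a charge of -0.25 e.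

The two products remain to be set against each other, and here the computed result is that the reaction energy in electronic energy between the separate, relaxed molecules of the two sides at ωB97M-V/def2-TZVP//B3LYP-D3(BJ)/def2-SVP in the gas phase on path 2, -70.8 kcal/mol, is higher than that on path 1, -72.7 kcal/mol. One further pair of barriers can stand beside the first, and the reader may lay the two comparisons next to each other: the barrier in electronic energy above the separated molecules at B3LYP-D3(BJ)/def2-SVP in the gas phase on path 1, 11.3 kcal/mol, and that on path 2, 10.6 kcal/mol, are about the same.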